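Which bonds have to be made and which change in `C=C[C:6]#[N+:4][O-:2].C=CCN1C(=O)[CH:1]=[CH:8]C1=O>>C=CCN1C(=O)[C@H:1]2[C:6](C=C)=[N:4][O:2][C@H:8]2C1=O`, and how high is the barrier of this step? The step drawn here, read from left to right, is a 1,3-dipolar cycloaddition of a nitrile oxide to an alkene.

Two bonds have to be made: C6-C1 and O2-C8. No bond breaks as drawn. C6-N4, a triple bond in the reactant, drops to a double bond, and C1-C8, a double bond in the reactant, drops to a single bond. N4-O2 is drawn as a single bond on both sides.

One reactant, `C=C[C:6]#[N+:4][O-:2]`, is the nitrile oxide: C6 carries a vinyl group and is triply bonded to N4, which bears a formal positive charge and is singly bonded to O2, which bears a formal negative charge. The other reactant, `C=CCN1C(=O)[CH:1]=[CH:8]C1=O`, is a maleimide with an allyl group on the ring nitrogen. Its five-membered ring holds that nitrogen, two carbonyl carbons, C1 and C8; C1 and C8 each bear one hydrogen and one carbonyl carbon. The vinyl and allyl groups are drawn with their carbon-carbon double bonds intact on both sides of the arrow.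

At the saddle point the reacting atoms C6, N4, O2, C8 and C1 form a ring of five atoms.

The product carries no formal charges as drawn. Its new ring has five members, O2, N4, C6, C1 and C8, and is fused to the imide ring along C1-C8. C6 now bears the vinyl group, a bond to C1 and a double bond to N4, and C8 now bears O2. C1 and C8 are drawn as stereocentres, each with one hydrogen.

Counted from the complex of the two partners: electronic energies, gas phase, geometries from B3LYP-D3(BJ)/def2-SVP throughout. The two molecules first bind to a complex that lies 10.5 kcal/mol below them at B3LYP-D3(BJ)/def2-SVP; from the separated molecules the saddle point stands at 1.3 kcal/mol: the barriers here count from the complex, where the climb starts. Keep basis-set superposition in mind: with a double-zeta basis, partners that sit close use each other's basis functions, so the complex and the saddle point both come out a few kcal/mol too low relative to the separated molecules. The barrier of this step: 11.8 kcal/mol at B3LYP-D3(BJ)/def2-SVP; 14.6 kcal/mol at ωB97M-V/def2-TZVP; the move, +2.8 kcal/mol. Among the 1,474 steps of its class computed alike the median move is +2.7 kcal/mol; between +1.7 kcal/mol and +3.5 kcal/mol lie eight of ten: this step lies inside that span. In eight of ten or more of these steps the class's median, added to the barrier at B3LYP-D3(BJ)/def2-SVP, gave the barrier at ωB97M-V/def2-TZVP to within 1.0 kcal/mol: on a next step of the class computed alike allow for that much. For this step too the sum came within the allowance: 14.5 kcal/mol, 0.1 kcal/mol from its barrier at ωB97M-V/def2-TZVP; without the median added the miss is 2.8 kcal/mol; this step is one of the 1,474 steps counted.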